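How do two rearrangements of a single molecule, one that moves a hydrogen atom and one that moves a carbon group, look as drawn, and what does the calculation find for each on the way to its saddle point?

The two reactions as drawn are `O=C1O[CH2:2][CH2:7][NH:5]1>>O=C(O[CH3:2])[NH+:5]=[CH-:7]` and `C=[C:10]([C:6](N)=[O:8])[C:9](=C)N>>C=[C:10]=[C:6](N)[O:8][C:9](=C)N`, the first reaction and the second reaction in that order.

The first reaction starts from `O=C1O[CH2:2][CH2:7][NH:5]1`, a cyclic carbamate. Its ring has five members: the carbonyl carbon, the ring oxygen, the methylene carbon C2, the methylene carbon C7 and the nitrogen N5. The carbonyl carbon stands between the ring oxygen and N5 and bears the only double bond of the molecule, the one to the outer oxygen. N5 carries one hydrogen, C2 carries two, and C7 carries two, one of them named H7. All changes happen along the stretch C2, C7, N5. C7-C2 breaks, and the ring is opened at that place. C7-H7 breaks and C2-H7 forms: the hydrogen leaves C7 and ends on the carbon that was its neighbour. N5-C7 rises to a double bond. Two bonds break and one forms. The carbonyl group and the ring oxygen keep all their neighbours. The product `O=C(O[CH3:2])[NH+:5]=[CH-:7]` is an open chain. C2 now bears three hydrogens and is the methyl group of an open-chain methyl carbamate, still bound to the former ring oxygen. At the other end N5 keeps its hydrogen and its link to the carbonyl carbon, is drawn with a formal positive charge and is doubly bound to C7. C7 keeps one hydrogen, has N5 for its sole heavy neighbour and is drawn with a formal negative charge. At the saddle point three of the four named atoms, C2, H7 and C7, form a ring, and N5-C7, which gains double-bond character, lies outside it.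

Each barrier is counted from the minimum at the reactant end of the path; all stand at ωB97M-V/def2-TZVP on geometries from B3LYP-D3(BJ)/def2-SVP in the gas phase. Zero-point and thermal terms come from a frequency calculation at B3LYP-D3(BJ)/def2-SVP, at 298.15 K. The barrier of the first reaction, kind by kind, in kcal/mol: 93.6 (electronic energy), 89.0 (with zero-point energy), 89.2 (enthalpy), 88.8 (free energy, harmonic, 1 atm), 88.9 (free energy, low modes after Grimme, 1 M).

The second reaction starts from `C=[C:10]([C:6](N)=[O:8])[C:9](=C)N`, an open chain. Its centre is C10, which carries three things: a terminal methylene group through a double bond, the amide carbon C6 and the carbon C9. C6 bears an amino group and the double bond to O8; these atoms are a primary amide group. C9 bears an amino group of its own and a second terminal methylene group through a double bond. C10-C9 breaks and C9-O8 forms: C9, with its amino group and its methylene group, moves from carbon to oxygen. C6-O8 drops to a single bond, and C6-C10 rises to a double bond. One bond forms and one breaks. The four atoms C6, O8, C9 and C10 form a ring of four at the saddle point. In the product `C=[C:10]=[C:6](N)[O:8][C:9](=C)N` C10 stands between two double bonds, one to its methylene group and one to C6, an allene unit. C6 keeps its amino group and is joined through O8 to C9. O8 is now a bridge between two carbons that each bear an amino group and a double bond to carbon. The amide carbonyl group is gone. All eight hydrogens stay where they were: two on each methylene group and two on each amino group.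

From electronic energy to free energy, the second reaction's barrier in kcal/mol reads 90.8 (electronic energy), 87.3 (zero-point energy added), 87.6 (enthalpy), 87.4 (free energy, harmonic, 1 atm), 87.1 (free energy, low modes after Grimme, 1 M). A move of the standard state from 1 atm to 1 M changes neither free-energy barrier: one species goes in and one saddle point comes out in each reaction. Apart from the standard state, the last step moves the first reaction's barrier by about 0.0 and the second's by about -0.3 kcal/mol: the low modes' treatment after Grimme.

Read off the drawings, the two reactions are alike in several ways. Each turns one molecule into one isomer. Each breaks a carbon-carbon bond, and each ends with a double bond that its reactant did not have. Each has a carbonyl carbon bound to nitrogen. They also differ in several ways. The first reaction opens a ring and leaves formal charges on two neighbouring atoms; the second reaction begins and ends as an uncharged open chain. In the first reaction the carbonyl group is a bystander; in the second reaction its oxygen takes up the migrating carbon. The migrating atom is a hydrogen in the one and a carbon with its substituents in the other. At the saddle point the changing bonds close a ring of three atoms in the first reaction and of four in the second.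

Sorted by the atoms at the ends of the changing bonds, one or more of the bonds that form or break in the first reaction end at a hydrogen atom, in the second reaction none does; both start from one molecule and end as one. In the calculation, zero-point energy shifts the first reaction's barrier by -4.6 and the second reaction's by -3.5 kcal/mol; 1.1 kcal/mol lies between the two steps, and the lower one is the first reaction's. Read off the drawings, the cyclic carbamate bears five bonds to hydrogen and the open-chain amide eight, and the first reaction has five modes above 2,500 cm-1 in the reactant and four at the saddle point; the second has eight and eight; in both the first count equals the number of bonds to hydrogen atoms. With C7-H7 the bond to hydrogen that breaks, of the two zero-point steps the modes above 2,500 cm-1 give -4.4 in the first reaction and -0.3 kcal/mol in the second, 4.1 kcal/mol apart, the lower in the first reaction; all other modes together give -0.2 in the first and -3.2 kcal/mol in the second. Across many computed pairs, as in 79 of 100 pairs of this kind, the reaction with a hydrogen among the atoms whose bonds form or break has the lower zero-point step. The modes above 2,500 cm-1 are the stretches of the bonds to hydrogen; in the first reaction the hydrogen whose bond breaks has no such stretch at the saddle point, and that stretch's zero-point energy comes off the barrier. Placed among rearrangements of its own sort, the ring opening has company: -4.6 kcal/mol is the first reaction's zero-point step; the 830 reactions from one molecule, where a hydrogen goes from carbon to carbon, have a median of -3.7, with the first tenth at -5.2 and the last at -2.7 kcal/mol: it lies between the two tenths. The shift of C9 from carbon to oxygen has a family too: among the 2,894 reactions from one molecule with no hydrogen among the atoms whose bonds form or break, whose changing bonds close a ring of four, the zero-point step has a median of -1.9 and its first and last tenth at -3.3 and -0.8 kcal/mol: the second reaction's, -3.5 kcal/mol, lies below the first. Finally, ring opening set against group shift: the first reaction's barrier less the second's is +2.8 kcal/mol in electronic energy and +1.8 kcal/mol in free energy (low modes after Grimme, 1 M): the gap moves by no more than 1.0 kcal/mol.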